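Two chlorine atoms on a single carbon, and a carbon carrying two methyl groups and an aryl ring right beside a triple bond: these are the groups that stand out in `[Cl:4][C:3][Cl:2].CC(C)(c1cccc(Cl)c1)[C:1]#[CH:7]>>CC(C)(c1cccc(Cl)c1)[C:1]1=[CH:7][C@:3]1([Cl:4])[Cl:2]`. As drawn, from left to right, this step is an addition of a singlet carbene to an alkyne (a cyclopropene forms).

One partner is dichlorocarbene, `[Cl:4][C:3][Cl:2]`. Its carbon, C3, has two bonds, to Cl2 and Cl4, and carries no hydrogen and no drawn charge. The other partner, `[CH:7]#[C:1]C(C)(C)c1cccc(Cl)c1`, is a terminal alkyne, with its triple bond between C1 and C7. C7 is the open end of that triple bond and bears one hydrogen. C1 bears no hydrogen; its one substituent is a saturated carbon that holds two methyl groups and a benzene ring. That ring has a chlorine meta to the point of attachment. The two ends of the triple bond are unlike as drawn: a hydrogen on C7, a large branched group on C1. The methyl groups, the benzene ring and its chlorine carry no labels in the reaction, and they appear in the product as they were drawn in the alkyne.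

Two bonds form, C3-C7 and C3-C1, and both new bonds end on the same carbon, C3. C7-C1 goes from a triple bond to a double bond. Nothing leaves: every atom of both partners is present in the product. The product, `CC(C)([C:1]1=[CH:7][C:3]1([Cl:4])[Cl:2])c1cccc(Cl)c1`, has a new ring of three carbons, C1, C7 and C3, with the double bond inside it, and C3 now bears two chlorines and two ring bonds.

The geometries come from B3LYP-D3(BJ)/def2-SVP; the barriers, electronic energies in the gas phase, count from the complex of the two partners. Counted from the separated molecules this step's barrier at B3LYP-D3(BJ)/def2-SVP is negative, -3.6 kcal/mol: the two first bind to a complex 7.0 kcal/mol below them, and the saddle point still lies below where they started; so the barriers here count from that complex. Keep basis-set superposition in mind: with a double-zeta basis, partners that sit close use each other's basis functions, so the complex and the saddle point both come out a few kcal/mol too low relative to the separated molecules. 3.4 kcal/mol at B3LYP-D3(BJ)/def2-SVP, 4.2 kcal/mol at B3LYP-D3(BJ)/def2-TZVP: this step's barrier moves by +0.8 kcal/mol between the two. Its class, 111 steps computed alike, has a median of +0.6 kcal/mol for that change, with eight of ten from 0.0 kcal/mol to +1.1 kcal/mol: this step lies inside that span. The barrier at B3LYP-D3(BJ)/def2-SVP with the class's median added came within 0.6 kcal/mol of the barrier at B3LYP-D3(BJ)/def2-TZVP in eight of ten or more of these steps: allow for as much on a next step of the class. For this step the sum is 4.0 kcal/mol and the barrier at B3LYP-D3(BJ)/def2-TZVP 4.2 kcal/mol: 0.2 kcal/mol apart, within the allowance; taken as it is, the barrier at B3LYP-D3(BJ)/def2-SVP misses that at B3LYP-D3(BJ)/def2-TZVP by 0.8 kcal/mol; this step is itself among the 111 steps counted.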